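`COC[N:9]=[N+:6]=[N-:8].CC[CH:7]=[C:3](C)C`

The ring of reacting atoms at the saddle point of this step has five members, N9, N6, N8, C7 and C3, and all five can be picked out in the labelled reaction `COC[N:9]=[N+:6]=[N-:8].CC[CH:7]=[C:3](C)C>>CC[C@H:7]1[N:8]=[N:6][N:9](COC)[C:3]1(C)C`. On the left, N9, N6 and N8 make up a chain of three nitrogens, and N9 carries the methoxymethyl group. In the second reactant, C7 and C3 share the double bond; C7 bears an ethyl group and a hydrogen, and C3 bears two methyl groups. The step drawn here, read from left to right, is a 1,3-dipolar cycloaddition of an azide to an alkene. N9-C3 forms and N8-C7 forms. C3-C7 drops to a single bond, and N9-N6 drops to a single bond.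

How high is the barrier to this saddle point, and what is the energy of the reaction? How far do these two numbers differ from one level of theory to another, with the structures held fixed? The saddle point and the minima on both sides were optimised at B3LYP-D3(BJ)/def2-SVP, and every other level in this discussion is a single point on those geometries. Energies are given in electronic energy at B3LYP-D3(BJ)/def2-SVP in the gas phase and a barrier is counted from the separated molecules, unless something else is named. At the geometry's own level, the calculation gives the step a 13.3 kcal/mol barrier at B3LYP-D3(BJ)/def2-SVP in the gas phase, in electronic energy, above the separated molecules. Between its two sides lies a reaction energy of -31.4 kcal/mol at B3LYP-D3(BJ)/def2-SVP in the gas phase, in electronic energy, between the separate, relaxed molecules of the two sides.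

The basis set is the first thing to change, with the functional kept. This single point yields an 18.4 kcal/mol barrier at B3LYP-D3(BJ)/def2-TZVP//B3LYP-D3(BJ)/def2-SVP in the gas phase, in electronic energy, above the separated molecules. For the two sides it yields a reaction energy of -23.2 kcal/mol at B3LYP-D3(BJ)/def2-TZVP//B3LYP-D3(BJ)/def2-SVP in the gas phase, in electronic energy, between the separate, relaxed molecules of the two sides. From B3LYP-D3(BJ)/def2-SVP to B3LYP-D3(BJ)/def2-TZVP//B3LYP-D3(BJ)/def2-SVP the barrier, counted from the separated molecules, rises by 5.1 kcal/mol; both barriers are in electronic energy in the gas phase.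

A second functional comes next, on the basis set of the geometry's own level. The step then has a 14.0 kcal/mol barrier at PBE0-D3(BJ)/def2-SVP//B3LYP-D3(BJ)/def2-SVP in the gas phase, in electronic energy, above the separated molecules. Its two sides are separated by a reaction energy of -38.6 kcal/mol at PBE0-D3(BJ)/def2-SVP//B3LYP-D3(BJ)/def2-SVP in the gas phase, in electronic energy, between the separate, relaxed molecules of the two sides. From B3LYP-D3(BJ)/def2-SVP to PBE0-D3(BJ)/def2-SVP//B3LYP-D3(BJ)/def2-SVP the barrier, counted from the separated molecules, moves by 0.7 kcal/mol: the two values count as about the same; both barriers are in electronic energy in the gas phase.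

A third functional is available with both basis sets, and the two can be taken in turn. The computed entries for the first are a 17.7 kcal/mol barrier at ωB97X-D/def2-SVP//B3LYP-D3(BJ)/def2-SVP in the gas phase, in electronic energy, above the separated molecules and a reaction energy of -38.9 kcal/mol at ωB97X-D/def2-SVP//B3LYP-D3(BJ)/def2-SVP in the gas phase, in electronic energy, between the separate, relaxed molecules of the two sides. From B3LYP-D3(BJ)/def2-SVP to ωB97X-D/def2-SVP//B3LYP-D3(BJ)/def2-SVP the barrier, counted from the separated molecules, rises by 4.4 kcal/mol; both barriers are in electronic energy in the gas phase. With the second basis set the step has a 22.7 kcal/mol barrier at ωB97X-D/def2-TZVP//B3LYP-D3(BJ)/def2-SVP in the gas phase, in electronic energy, above the separated molecules. The two sides then stand apart by a reaction energy of -31.2 kcal/mol at ωB97X-D/def2-TZVP//B3LYP-D3(BJ)/def2-SVP in the gas phase, in electronic energy, between the separate, relaxed molecules of the two sides. From B3LYP-D3(BJ)/def2-SVP to ωB97X-D/def2-TZVP//B3LYP-D3(BJ)/def2-SVP the barrier, counted from the separated molecules, rises by 9.4 kcal/mol; both barriers are in electronic energy in the gas phase.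

One functional remains, a fourth, and it appears with one basis set only. Here the calculation arrives at a 20.5 kcal/mol barrier at ωB97M-V/def2-TZVP//B3LYP-D3(BJ)/def2-SVP in the gas phase, in electronic energy, above the separated molecules. The two sides are separated by a reaction energy of -34.2 kcal/mol at ωB97M-V/def2-TZVP//B3LYP-D3(BJ)/def2-SVP in the gas phase, in electronic energy, between the separate, relaxed molecules of the two sides. From B3LYP-D3(BJ)/def2-SVP to ωB97M-V/def2-TZVP//B3LYP-D3(BJ)/def2-SVP the barrier, counted from the separated molecules, rises by 7.2 kcal/mol; both barriers are in electronic energy in the gas phase.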